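`CC[C:8](C)=[N+:7]=[N-:2].CCO[C:6]#[CH:3]`

Look at the ring of five atoms in which the bonds change: C8, N7 and N2 from `CC[C:8](C)=[N+:7]=[N-:2]`, with C3 and C6 from the partner. The three-atom chain C8, N7, N2 meets the triple bond between C6 and C3, and each end of that triple bond takes one new bond. C8-C6 forms and N2-C3 forms. C6-C3 drops to a double bond, and C8-N7 drops to a single bond. The ethoxy member runs `CC[C:8](C)=[N+:7]=[N-:2].CCO[C:6]#[CH:3]>>CCO[C:6]1=[CH:3][N:2]=[N:7][C@:8]1(C)CC`; the methyl member runs `CC[C:8](C)=[N+:7]=[N-:2].C[C:6]#[CH:3]>>CC[C@@:8]1(C)[N:7]=[N:2][CH:3]=[C:6]1C`.

What has been changed? One group, the one on C6: ethoxy in one member, methyl in the other. Where does it sit? Directly on a reacting atom: C6 is one end of the new bond C8-C6. That leaves you some open questions. How high is each barrier? How far has each new bond come at the transition state? Where does each reaction end?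

Start with the barrier. Energies are given in electronic energy at ωB97M-V/def2-TZVP//B3LYP-D3(BJ)/def2-SVP in the gas phase, unless something else is named, and a barrier is counted from the separated molecules. In the calculation, from the methyl member to the ethoxy member the barrier in electronic energy above the separated molecules at ωB97M-V/def2-TZVP//B3LYP-D3(BJ)/def2-SVP in the gas phase goes down by 4.8 kcal/mol, from 15.0 kcal/mol to 10.2 kcal/mol.

Now turn to the transition state of each member. The bond orders are of Wiberg's kind, in the IAO basis, at B3LYP-D3(BJ)/def2-SVP. Your eye goes to C8-C6, the new bond that ends on the carbon carrying the changed group. How far has it come, and how far have the forming bonds come on average? The two members are about the same in the mean share of their change in bond order that the two forming bonds have made and the share of its change in bond order that C8-C6 has made, all at the transition state.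

What about the other new bond? N2-C3 ends on C3, the carbon that carries a hydrogen in both members. N2-C3 has made 24% of its change in bond order at the transition state of the methyl member, and N2-C3 has made 19% of its change in bond order at the transition state of the ethoxy member.

How evenly do the two new bonds grow? The synchronicity at the transition state of the methyl member, 0.93, is larger than that at the transition state of the ethoxy member, 0.82. And where on the path does the saddle point sit? The transition state is early in both members.

Where does the step end? Each product carries a closed five-membered ring, with a double bond between C6 and C3 and another between N2 and N7. The reaction energy in electronic energy between the separate, relaxed molecules of the two sides at ωB97M-V/def2-TZVP//B3LYP-D3(BJ)/def2-SVP in the gas phase for the ethoxy member, -71.0 kcal/mol, is lower than that for the methyl member, -59.8 kcal/mol.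

Finally, put the two barriers side by side once again: the barrier in electronic energy above the separated molecules at B3LYP-D3(BJ)/def2-SVP in the gas phase for the ethoxy member, 7.2 kcal/mol, is lower than that for the methyl member, 12.0 kcal/mol.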